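`[CH2:1]=[NH+:5][CH2-:2].C[C:6]#[C:9]C(F)F`

Start with the bonds you have to deal with, C1-C6 and C2-C9 to make, C1-N5 and C6-C9 to take down in order, here: `[CH2:1]=[NH+:5][CH2-:2].C[C:6]#[C:9]C(F)F>>C[C:6]1=[C:9](C(F)F)[CH2:2][NH:5][CH2:1]1`. The step drawn here, read from left to right, is a 1,3-dipolar cycloaddition of an azomethine ylide to an alkyne. What are the two molecules? On the left stands the ylide: C1 is a methylene end joined to N5 by a double bond, N5 carries one hydrogen and the positive charge, and C2 is a methylene end with the negative charge, singly bonded to N5. On the right stands the alkyne: C6 and C9 share the triple bond, C6 bears a methyl group and C9 a difluoromethyl group. What changes? C1-C6 forms and C2-C9 forms. C1-N5 drops to a single bond, and C6-C9 drops to a double bond. What is new in the product? A five-membered ring closes through N5, with no formal charge left on N5 or C2. Both barriers are electronic energies in the gas phase, counted from the complex of the two partners, on geometries from B3LYP-D3(BJ)/def2-SVP. From B3LYP-D3(BJ)/def2-SVP to ωB97M-V/def2-TZVP this step's barrier goes from 5.3 kcal/mol to 4.5 kcal/mol: by -0.8 kcal/mol. For that change the class's median is +0.9 kcal/mol over 37 steps computed alike; eight of ten lie between -0.1 kcal/mol and +1.5 kcal/mol; this step lies under the lower end of that span. The median move of the class, +0.9 kcal/mol, falls short of the allowance in size, so the allowance weighs more; the ωB97M-V/def2-TZVP barrier of a next step computed alike is estimated from its B3LYP-D3(BJ)/def2-SVP barrier by adding the class's median, and 1.0 kcal/mol is the allowance: among the steps counted the allowance covered eight of ten or more. This step's own barriers, 5.3 kcal/mol at B3LYP-D3(BJ)/def2-SVP and 4.5 kcal/mol at ωB97M-V/def2-TZVP, differ by 0.8 kcal/mol; the sum with the median, 6.2 kcal/mol, is 1.7 kcal/mol off, outside the allowance; on this step the median added makes the miss larger, not smaller. None of the 37 steps counted is this step.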